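In `C[S@:2](=[O:3])[C:5]1(C2CCC2)CC[CH2:9]1>>C[S:2][OH:3].C1CC([C:5]2=[CH:9]CC2)C1`, H9-O3 has to form, and H9-C9 and C5-S2 have to break. What becomes of C9-C5? C9-C5 rises to a double bond, while S2-O3 drops to a single bond.

Where do these atoms sit in the reactant? S2 carries a methyl group and O3, and it is bonded to C5. C5 belongs to a four-membered ring and also bears a cyclobutyl group. C9 is its neighbour in that ring and holds H9. So H9 has to pass from C9 to O3, and you end up with two molecules, `CSO` and `C1=C(C2CCC2)CC1`.

The step drawn here, read from left to right, is a sulfoxide syn elimination.

The saddle point and the minima on both sides were optimised at B3LYP-D3(BJ)/def2-SVP. Every other level you meet today is a single point on those same structures. So what is open? How high does each level place the saddle point, how far does that number lie from the starting value, and what does each level say about the two sides of the reaction?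

Let us fix the convention. The level is B3LYP-D3(BJ)/def2-SVP in the gas phase, the energies are given in electronic energy and a barrier is counted from the reactant at its lowest located minimum, unless something else is named.

What do you get from the optimisation's own level? You start with a barrier of 26.3 kcal/mol in electronic energy above the reactant at its lowest located minimum at B3LYP-D3(BJ)/def2-SVP in the gas phase. The step carries a reaction energy of 17.5 kcal/mol in electronic energy between the separate, relaxed molecules of the two sides at B3LYP-D3(BJ)/def2-SVP in the gas phase.

Now keep the basis set and change the functional. What comes out? The calculation arrives at a barrier of 31.9 kcal/mol in electronic energy above the reactant at its lowest located minimum at ωB97X-D/def2-SVP//B3LYP-D3(BJ)/def2-SVP in the gas phase. Beside that stands a reaction energy of 17.5 kcal/mol in electronic energy between the separate, relaxed molecules of the two sides at ωB97X-D/def2-SVP//B3LYP-D3(BJ)/def2-SVP in the gas phase. And the shift? Set against B3LYP-D3(BJ)/def2-SVP, ωB97X-D/def2-SVP//B3LYP-D3(BJ)/def2-SVP raises the barrier, counted from the reactant at its lowest located minimum, by 5.6 kcal/mol; both barriers are in electronic energy in the gas phase.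

Next, take a level with another functional and another basis set. What do you read there? You find a barrier of 33.8 kcal/mol in electronic energy above the reactant at its lowest located minimum at M06-2X/6-311+G(d,p)//B3LYP-D3(BJ)/def2-SVP in the gas phase. With it comes a reaction energy of 15.9 kcal/mol in electronic energy between the separate, relaxed molecules of the two sides at M06-2X/6-311+G(d,p)//B3LYP-D3(BJ)/def2-SVP in the gas phase. How large is the shift this time? Set against B3LYP-D3(BJ)/def2-SVP, M06-2X/6-311+G(d,p)//B3LYP-D3(BJ)/def2-SVP raises the barrier, counted from the reactant at its lowest located minimum, by 7.5 kcal/mol; both barriers are in electronic energy in the gas phase.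

One level remains, again with its own functional and basis set. What does it give you? Here the step has a barrier of 35.4 kcal/mol in electronic energy above the reactant at its lowest located minimum at PBE0-D3(BJ)/def2-TZVP//B3LYP-D3(BJ)/def2-SVP in the gas phase. Alongside it you have a reaction energy of 26.8 kcal/mol in electronic energy between the separate, relaxed molecules of the two sides at PBE0-D3(BJ)/def2-TZVP//B3LYP-D3(BJ)/def2-SVP in the gas phase. And the last shift? Set against B3LYP-D3(BJ)/def2-SVP, PBE0-D3(BJ)/def2-TZVP//B3LYP-D3(BJ)/def2-SVP raises the barrier, counted from the reactant at its lowest located minimum, by 9.1 kcal/mol; both barriers are in electronic energy in the gas phase. Outside that comparison, ωB97M-V/def2-TZVP, which benchmarks usually find more accurate, gives this step a barrier of 39.5 kcal/mol and a reaction energy of +23.7 kcal/mol on the same geometries.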